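What can be read off the drawings before any energy is asked for? The diene `[CH2:5]=[CH:7][C:8](=[CH2:4])Br` carries a bromine on C8, next to the methylene end C4. The enone `C[C:9]1=[CH:1]CCC1=O` carries a methyl group on C9, which also sits beside the ring carbonyl, and C1 bears one hydrogen. The bonds C5-C9 and C4-C1 form, and the product is `C[C@]12CC=C(Br)C[C@H]1CCC2=O`. The reacting atoms make a ring of six at the exo transition state.

How high should the climb be? The forecaster reasoned that the carbonyl helps the enone. It thought that the methyl group on C9 and the five-membered ring would make that carbon hard to bond. The forecaster judged the bromine to give the diene only fair electronic matching, and it expected the cisoid shape of the diene to add some cost. For the reaction energy, the forecaster expected a strongly favourable trade of pi bonds for sigma bonds, trimmed in the forecaster's view by the quaternary centre, the fused rings and the lost conjugation.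

Which number is meant by the barrier has to be fixed at the outset: what follows is electronic energy at ωB97M-V/def2-TZVP on geometries from B3LYP-D3(BJ)/def2-SVP in the gas phase wherever nothing else is named, with each barrier counted from the separated molecules. For this saddle point the calculation gives a barrier of 21.8 kcal/mol in electronic energy above the separated molecules at ωB97M-V/def2-TZVP//B3LYP-D3(BJ)/def2-SVP in the gas phase. On the height of the climb, the blind forecast of 24.0 kcal/mol for the barrier in electronic energy above the separated molecules at ωB97M-V/def2-TZVP//B3LYP-D3(BJ)/def2-SVP in the gas phase was 2.2 kcal/mol too high. The other side of the step lies at a reaction energy of -41.4 kcal/mol in electronic energy between the separate, relaxed molecules of the two sides at ωB97M-V/def2-TZVP//B3LYP-D3(BJ)/def2-SVP in the gas phase. The blind forecast of -35.0 kcal/mol for the reaction energy in electronic energy between the separate, relaxed molecules of the two sides at ωB97M-V/def2-TZVP//B3LYP-D3(BJ)/def2-SVP in the gas phase was 6.4 kcal/mol too high.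

What does the kind of energy do to the same saddle point? With vibrations at rest included, one finds a barrier of 23.7 kcal/mol in electronic energy with zero-point energy above the separated molecules at ωB97M-V/def2-TZVP//B3LYP-D3(BJ)/def2-SVP in the gas phase. Next comes a barrier of 22.8 kcal/mol in enthalpy above the separated molecules at ωB97M-V/def2-TZVP//B3LYP-D3(BJ)/def2-SVP in the gas phase. The harmonic treatment yields a barrier of 37.6 kcal/mol in free energy (harmonic, 1 atm) above the separated molecules at ωB97M-V/def2-TZVP//B3LYP-D3(BJ)/def2-SVP in the gas phase. In the treatment of low modes after Grimme, the entropy of each vibration lies between that of a harmonic oscillator and that of a free rotor, closer to the rotor the softer the vibration, while zero-point energy and enthalpy stay harmonic. That treatment leads to a barrier of 38.1 kcal/mol in free energy (low modes after Grimme, 1 atm) above the separated molecules at ωB97M-V/def2-TZVP//B3LYP-D3(BJ)/def2-SVP in the gas phase. With the other standard state the result is a barrier of 36.2 kcal/mol in free energy (low modes after Grimme, 1 M) above the separated molecules at ωB97M-V/def2-TZVP//B3LYP-D3(BJ)/def2-SVP in the gas phase.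

What does the level of theory do on fixed geometries? Keeping the structures of the saddle point and of the minima on both sides as B3LYP-D3(BJ)/def2-SVP gave them, the barrier in electronic energy above the separated molecules in the gas phase is 15.1 kcal/mol at B3LYP-D3(BJ)/def2-SVP, 19.1 kcal/mol at B3LYP-D3(BJ)/def2-TZVP, 21.2 kcal/mol at M06-2X/def2-TZVP and 21.8 kcal/mol at ωB97M-V/def2-TZVP. And the medium? For acetonitrile, going from the gas phase to the SMD (solvation model based on density) continuum model of acetonitrile at B3LYP-D3(BJ)/def2-SVP, in electronic energy, moves the barrier, counted from the separated molecules, by 0.1 kcal/mol, which counts as about the same. For toluene, going from the gas phase to the SMD (solvation model based on density) continuum model of toluene at B3LYP-D3(BJ)/def2-SVP, in electronic energy, moves the barrier, counted from the separated molecules, by 0.6 kcal/mol, which counts as about the same.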